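A: The groups come straight off the drawing in `C[C@H:3]1[C:5](=[O:9])[CH2:8][CH:6]=[C:7]1Br>>C/[CH:3]=[C:7](/Br)[CH:6]=[CH2:8].[C-:5]#[O+:9]`: C3 carries a methyl group and one hydrogen, C5 carries the carbonyl oxygen O9, C8 is a methylene, C6 carries one hydrogen, and C7 carries the bromine.

B: And the ring?

A: Five-membered as drawn, running C3, C5, C8, C6, C7 and back to C3. The ketone carbon C5 stands between C3 and C8, and C7-C6 is the ring's carbon-carbon double bond.

B: What does the right-hand side ask of that ring?

A: It gives up C5 and O9 as one unit, the carbon monoxide `[C-:5]#[O+:9]`, and what stays is the open diene `[CH2:8]=[CH:6]/[C:7](Br)=[CH:3]\C`. So C3-C5 breaks and C8-C5 breaks, both at the carbonyl carbon.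

B: Then what becomes of C3 and C8?

A: C3 has four neighbours as drawn: the methyl carbon, its hydrogen, C5 and C7. With C3-C5 broken it has three, so C3-C7 rises to a double bond. C8 has C5, C6 and two hydrogens. With C8-C5 broken it has three, so C6-C8 rises to a double bond.

B: C7 and C6 each take on a double bond on the other side. What of the bond between them?

A: C7-C6 drops to a single bond, so the chain reads C3, C7, C6, C8 with two double bonds.

B: And the carbonyl unit?

A: C5-O9 rises to a triple bond, drawn with a formal minus on C5 and a formal plus on O9. C3 keeps its methyl group, C7 keeps the bromine, and C8 is the methylene end of the diene.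

B: How high is the saddle point between these two ends?

A: Energies are electronic, at B3LYP-D3(BJ)/def2-SVP; the barrier is counted from the minimum at the reactant end of the path; each number in a solvent rests on single points at the gas-phase geometries and is set against the gas phase; 0.5 kcal/mol or less counts as about the same. The calculation gives the extrusion of carbon monoxide a barrier of 56.6 kcal/mol in the gas phase.

B: For acetonitrile, the conductor-like model raises the barrier by 1.6 kcal/mol; SMD raises it by 3.0 kcal/mol. For toluene, the conductor-like model raises the barrier by 0.9 kcal/mol; SMD raises it by 2.3 kcal/mol.

A: In the conductor-like model the barrier comes out 0.7 kcal/mol higher in acetonitrile than in toluene. The charges are IAO charges.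

B: The labelled atoms are C3, C5, C6, C7, C8 and O9 as drawn, the ring atoms and the carbonyl oxygen, and the bonds that change at them are C3-C5, C8-C5, C3-C7, C6-C8, C5-O9 and C7-C6.

A: At the transition state the labelled atoms bear 0.42 e less charge, signs aside, than at the reactant end of the path. Of every 100 steps computed alike whose labelled atoms bear over 0.10 e less charge, signs aside, at the transition state, acetonitrile in the conductor-like model lowers the barrier in 31, leaves it about the same in 36 and raises it in 33: this step is one of the 33 with the higher barrier; in SMD acetonitrile raises this step's barrier.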